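`CC(C)O[C-:5]([CH:2]=[CH2:9])[N+:3]#[C:1]C`

Trust nothing that the drawing cannot show. In the reactant, C5 carries the formal negative charge, and three groups sit on it: an isopropoxy group joined through oxygen, the vinyl unit of C2 and C9, and N3, which carries the formal positive charge. N3 is triple-bonded to C1, and C1 bears a methyl group. The chain C9, C2, C5, N3, C1 runs through five atoms, with C9 and C1 at its two ends.

The whole step as drawn: `CC(C)O[C-:5]([CH:2]=[CH2:9])[N+:3]#[C:1]C>>CC(C)O[C:5]1=[CH:2][CH2:9][C:1](C)=[N:3]1`. As drawn, from left to right, this step is a 1,5-electrocyclisation of a C-vinyl nitrile ylide.

The drawn product holds a five-membered ring with one nitrogen in it. The isopropoxy group stays on C5 and the methyl group stays on C1. Hydrogens stay put as well: C2 holds one and C9 holds two on both sides. Now compare the two sides bond by bond. C1-C9 is the new bond. C5-C2 rises to a double bond. C2-C9 drops to a single bond, and C1-N3 drops from a triple to a double bond. The formal charges on C5 and N3 are gone from the drawn product. What stays open is the height of the barrier, the place of the transition state and the energy between the two ends of the path, and the drawing settles none of these.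

Terms first: the level is B3LYP-D3(BJ)/def2-SVP in the gas phase and the energies are given in electronic energy, unless something else is named; a barrier is counted from the minimum at the reactant end of the path. For the bonds, the bond orders are of Wiberg's kind, in the IAO basis.

Take C1 and C9 on the way up: how far apart do they stand, and at what energy? At 26% of the stretch of the path in which the bonds change the electronic energy at B3LYP-D3(BJ)/def2-SVP in the gas phase is 8.5 kcal/mol above the minimum at the reactant end of the path, with C1-C9 at 2.59 Å (bond order 0.22).

Where does the transition state lie? The transition state lies at 35% of the stretch of the path in which the bonds change.

And how high is it? The climb comes to a barrier of 9.0 kcal/mol in electronic energy above the minimum at the reactant end of the path at B3LYP-D3(BJ)/def2-SVP in the gas phase. A further calculation gives a barrier of 7.6 kcal/mol in electronic energy above the minimum at the reactant end of the path at ωB97M-V/def2-TZVP//B3LYP-D3(BJ)/def2-SVP in the gas phase.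

How far has the change of the bonds come at that saddle point? Judged by how far the bond change has come at the transition state, 24% (under 40% early, over 60% late), the transition state is early; the per cent of the stretch says where it lies on the way, which is another measure. The path runs in one stage.

Back to C1-C9, the one new bond: where on the stretch does it reach the midpoint of its change? C1-C9 reaches half of its change at 55% of the stretch of the path in which the bonds change.

And at the last point worth checking, how near are C1 and C9, and where does the energy stand? At 99% of the stretch of the path in which the bonds change the electronic energy at B3LYP-D3(BJ)/def2-SVP in the gas phase is 33.6 kcal/mol below the minimum at the reactant end of the path, with C1-C9 at 1.66 Å (bond order 0.96). At 99% of that stretch the path is not yet at its end: the energy there lies 12.7 kcal/mol above the minimum at the product end of the path. The calculation gives a -46.3 kcal/mol reaction energy in electronic energy between the minima at the two ends of the path at B3LYP-D3(BJ)/def2-SVP in the gas phase. With the geometries unchanged, a better level, ωB97M-V/def2-TZVP, gives this step a reaction energy of -53.4 kcal/mol.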